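`CC[C:7](=[O:3])/[C:1](c1cccnc1)=[C:5](/C)[O:9][SiH3:2]>>CC/[C:7]([O:3][SiH3:2])=[C:1](\c1cccnc1)[C:5](C)=[O:9]`

`CC[C:7](=[O:3])/[C:1](CC#N)=[C:5](/C)[O:9][SiH3:2]>>CC/[C:7]([O:3][SiH3:2])=[C:1](\CC#N)[C:5](C)=[O:9]`

Read from left to right, both reactions drawn here are of one class: each is a 1,5-shift of a silyl group between the two oxygens of a silyl enol ether of a 1,3-dicarbonyl compound.

The single change between the two structures is the group on C1. The 3-pyridyl member has a pyridine ring there, bonded through a ring carbon, with one other ring carbon between that atom and the ring nitrogen; the cyanomethyl member has a methylene carbon bonded to C1, and that carbon carries the cyano group. Everything else is drawn alike in both. The reacting part of each reactant is the chain O3, C7, C1, C5, O9. C7 carries an ethyl group and is the carbon of a ketone, double-bonded to O3. C1 and C5 share the carbon-carbon double bond, and C5 carries a methyl group and O9, which holds the silyl group through Si2. In both reactions O3-Si2 forms and O9-Si2 breaks, so the silyl group passes from one oxygen to the other. In the same step C7-C1 rises to a double bond, C1-C5 drops to a single bond, C5-O9 rises to a double bond and O3-C7 drops to a single bond. The changed group stands on C1, which is bonded to neither oxygen and not to silicon: C7 or C5 lies between it and each oxygen, so it stands further off from the atoms that gain or lose a bond. Each product is again a silyl enol ether, now with the silyl group on O3 and the double bond between C7 and C1, and C5 is the carbon of a methyl ketone.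

The level and the medium stay the same throughout: B3LYP-D3(BJ)/def2-SVP, in the gas phase; for either member a barrier is the height above the reactant at its lowest located minimum; both kinds of energy rest on the geometries computed at B3LYP-D3(BJ)/def2-SVP, and the harmonic frequencies are computed there too; no lower barrier is named where the two lie within 1.0 kcal/mol; the free energies are for 298.15 K, each molecule taken as an ideal gas at 1 atm.

For the 3-pyridyl member the barrier in electronic energy is 4.8 kcal/mol, for the cyanomethyl member it is 2.7 kcal/mol; the cyanomethyl member's is the lower by 2.1 kcal/mol.

In free energy, the 3-pyridyl member has a barrier of 5.3 kcal/mol and the cyanomethyl member one of 3.8 kcal/mol; the cyanomethyl member's is the lower by 1.5 kcal/mol.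

Going from electronic energy to free energy, the barrier of the 3-pyridyl member moves by +0.5 kcal/mol, that of the cyanomethyl member by +1.1 kcal/mol: the gap (the cyanomethyl member's barrier less the 3-pyridyl member's) goes from -2.1 kcal/mol to -1.5 kcal/mol and so moves by 0.6 kcal/mol.

With 42 pairs of 51 reactions of this class counted, a single barrier moves by a median of 1.2 kcal/mol, the gap of a pair by a median of 0.4 kcal/mol, signs left aside; eight of ten gaps stay within 0.6 kcal/mol; among the 16 pairs with a called gap in electronic energy the order is the same in free energy for 13, the other way round for none and too close to call for 3; the count takes in this pair too.

Turning to a further pair of the class, take the gap in electronic energy as the estimate of the gap in free energy, usually to within 0.6 kcal/mol; the barriers themselves move at least twice as far: 1.2 kcal/mol in the median against 0.4 kcal/mol; these numbers leave aside how near the harmonic treatment comes to the truth.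

This pair's gap moves by 0.6 kcal/mol, within the allowance of 0.6 kcal/mol; and the order stands: the lower barrier is the cyanomethyl member's in electronic energy and in free energy.

How often such an estimate holds was counted on some computed cases of the class; for further cases it may hold less often.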